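Start with what sits on the atoms that react. The azide `C=C[N:5]=[N+:8]=[N-:3]` carries a vinyl group on N5, one end of its chain of three nitrogens. N8, in the middle of the chain, has a formal plus charge. N3, at the other end, has a formal minus charge and carries no substituent. The alkene `COC[CH:6]=[CH2:7]` is allyl methyl ether. Its C6 bears one hydrogen and a methoxymethyl group, while C7 is a plain methylene end with two hydrogens. The ether oxygen stands one carbon away from C6, and none of its bonds changes. The vinyl group on N5 also stays as drawn.

The whole step reads `C=C[N:5]=[N+:8]=[N-:3].COC[CH:6]=[CH2:7]>>C=C[N:5]1[N:8]=[N:3][C@H:6](COC)[CH2:7]1`.

The step drawn here, read from left to right, is a 1,3-dipolar cycloaddition of an azide to an alkene.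

Two new bonds form, and each joins an end of the azide chain to a carbon of the alkene. N5-C7 forms, which ties the nitrogen bearing the vinyl group to the methylene end. N3-C6 forms, which ties the bare end of the chain to the carbon bearing the methoxymethyl group. N5-N8 drops to a single bond, and C7-C6 drops to a single bond. No bond breaks, and every atom of both molecules ends up in the one product, `C=CN1C[C@@H](COC)N=N1`.

What is new in that product is a five-membered ring of N5, N8, N3, C6 and C7, drawn with a double bond between N8 and N3 and with no formal charges. N5 now bears the vinyl group and two ring bonds. C6 bears the methoxymethyl group and one hydrogen, and it is a stereocentre, drawn with one configuration. C7 is a ring methylene.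

Both barriers count from the separated molecules, at B3LYP-D3(BJ)/def2-SVP, with geometries and harmonic frequencies of that level, as ideal gases at 298.15 K and 1 atm each; in this class two molecules meet at the saddle point. A Gibbs free energy of activation adds to the electronic barrier the changes in zero-point energy, thermal enthalpy and, times minus the temperature, entropy. The barrier goes from 13.5 kcal/mol in electronic energy to 26.9 kcal/mol in free energy: by +13.4 kcal/mol. By itself the entropy term is +12.7 kcal/mol: two molecules that moved freely are one unit at the saddle point, and that motion is now vibration. 470 reactions counted for the class: a median correction of +13.9 kcal/mol, four in five between +12.9 kcal/mol and +15.1 kcal/mol; here it lies inside that range. What to try on a further reaction of the class: add 13.9 kcal/mol, allow a margin of 1.2 kcal/mol; at least four cases in five stayed inside that. For this reaction the sum is 27.4 kcal/mol, the computed barrier 26.9 kcal/mol: a gap of 0.5 kcal/mol, inside the margin.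

How often such an estimate holds was counted on some computed cases of the class; for further cases it may hold less often.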